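`C/N=[C:3](\N)[C:2](N)(N)[C-:5]=[NH2+:9]`

Reading the drawing: C2 is a saturated carbon bearing two amino groups and bonded to both C3 and C5; C3 bears an amino group and a methylimino group; C5 holds the formal negative charge, carries no hydrogen and is double-bonded to N9, which holds the formal positive charge and two hydrogens: `C/N=[C:3](\N)[C:2](N)(N)[C-:5]=[NH2+:9]>>C/N=[C:3](\N)[C:5]([NH2:9])=[C:2](N)N`. The steps classed with this one are steps that start from one molecule, taken from a public data set and computed anew; they share one pattern of bonds with it: a carbon-carbon bond forms, a carbon-carbon bond breaks, a carbon-carbon single bond becomes a double bond and a carbon-nitrogen double bond becomes a single bond. Of a structure only the changing bonds, and which of them have an atom in common, decide on membership; 10 non-hydrogen atoms is the largest member's size. The reactant is a single open-chain molecule, neutral overall, with its two opposite formal charges on the bonded pair C5 and N9. The methyl group stands on the imino nitrogen, one atom away from C3. In this step C3-C5 forms and C3-C2 breaks, which transfers C3, with its amino and methylimino groups, from C2 to the neighbouring carbon C5. C5-N9 drops to a single bond, and C5-C2 rises to a double bond. At the saddle point three of the four labelled atoms form a ring, and the fourth lies outside it. The product is drawn with zero formal charges. Its new bonds are C3-C5 and the double bond C5-C2: C5 now bears C3 and an amino group, N9, and C2 bears two amino groups on the double-bonded carbon. Electronic energies in the gas phase, barriers from the minimum at the reactant end of the path; both levels on geometries from B3LYP-D3(BJ)/def2-SVP. Between B3LYP/def2-SVP and B3LYP-D3(BJ)/def2-SVP this step's barrier moves by +0.5 kcal/mol: from 26.6 kcal/mol to 27.1 kcal/mol. Over 137 steps of the class, computed alike, that change has a median of +0.2 kcal/mol; its middle eight tenths run from -0.4 kcal/mol to +0.6 kcal/mol: this step lies inside that span. In the median the class hardly moves, by +0.2 kcal/mol: what matters is the allowance; what carries over to a next step computed alike is the barrier at B3LYP/def2-SVP plus the class's median, with an allowance of 0.6 kcal/mol, as an estimate of the barrier at B3LYP-D3(BJ)/def2-SVP: the sum lay that near in eight of ten or more of the steps counted. This step's own barriers, 26.6 kcal/mol at B3LYP/def2-SVP and 27.1 kcal/mol at B3LYP-D3(BJ)/def2-SVP, differ by 0.5 kcal/mol; the sum with the median, 26.8 kcal/mol, is 0.3 kcal/mol off, within the allowance. The 137 steps counted include this step.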